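Which bonds change in the step `O=[N+]([O-])c1cccc([C:4]2=[CH:6][CH2:7][S:5][CH:9]=[CH:3]2)c1>>O=[N+]([O-])c1cccc(/[C:4]([CH:6]=[CH2:7])=[CH:3]/[CH:9]=[S:5])c1`, and what barrier does the calculation give for it?

S5-C7 has to break, and the drawing makes no new link between atoms that were unbonded; every other change is a change of bond order along the chain of atoms. The step drawn here, read from left to right, is a six-electron ring opening of a 2H-thiopyran, in which the bond from sulfur to the saturated ring carbon breaks, to an open-chain thiocarbonyl compound with a cis middle double bond.

The reactant `O=[N+]([O-])c1cccc([C:4]2=[CH:6][CH2:7][S:5][CH:9]=[CH:3]2)c1` is a six-membered ring of five carbons and one sulfur. S5 is bonded to C7 and C9. C7 is the saturated ring carbon, a methylene group, and its other ring neighbour is C6. C4-C6 and C3-C9 are drawn double, and C4-C3 is the single bond that joins them. C3, C6 and C9 each carry one hydrogen. C4 carries none: its substituent is a phenyl ring with a nitro group meta to the bond from C4.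

When S5-C7 breaks, S5-C9 rises to a double bond, C7-C6 rises to a double bond and C4-C3 rises to a double bond, and C6-C4 and C3-C9 drop to single bonds. The product `[CH2:7]=[CH:6]/[C:4](=[CH:3]\[CH:9]=[S:5])c1cccc([N+](=O)[O-])c1` is an open chain. In it S5 is a terminal thiocarbonyl sulfur bonded to C9 alone, C7 is the methylene end of a vinyl group on C4, and C4 bears that vinyl group, the nitrophenyl group and its new double bond to C3.

Electronic energies in the gas phase, barriers from the reactant at its lowest located minimum; both levels on geometries from B3LYP-D3(BJ)/def2-SVP. 23.4 kcal/mol at B3LYP/def2-SVP, 23.3 kcal/mol at B3LYP-D3(BJ)/def2-SVP: this step's barrier moves by -0.1 kcal/mol between the two. Among the 290 steps of its class computed alike the median move is +0.1 kcal/mol; between -0.1 kcal/mol and +0.5 kcal/mol lie eight of ten: this step lies at the lower edge of that span. The class's median move is small, +0.1 kcal/mol, so it is the allowance that counts; for a next step of this class computed alike, add the class's median to its barrier at B3LYP/def2-SVP and allow 0.4 kcal/mol either way for the barrier at B3LYP-D3(BJ)/def2-SVP: among the steps counted the allowance covered eight of ten or more. Before anything is added, this step's two barriers stand 0.1 kcal/mol apart; the sum comes to 23.5 kcal/mol with the median, 0.2 kcal/mol away: within the allowance; on this step the median added makes the miss larger, not smaller. This step is one of the 290 steps counted. With the geometries unchanged, a better level, ωB97M-V/def2-TZVP, gives this step a barrier of 31.2 kcal/mol.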